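`C[CH:4]=[C:5]=O.C[Si](C)(C)OC[CH:1]=[O:2]`

Two new bonds have to be made here: C4-C1 forms and C5-O2 forms. C4-C5 drops to a single bond, and C1-O2 drops to a single bond. What do the structures themselves say? In `C[CH:4]=[C:5]=O`, C4 bears a methyl group and C5 bears the remaining oxygen. In `C[Si](C)(C)OC[CH:1]=[O:2]`, C1 is the carbonyl carbon, O2 is its oxygen, and a methylene group links C1 to the silyl ether oxygen. In `C[C@H:4]1[C:5](=O)[O:2][C@@H:1]1CO[Si](C)(C)C`, C1, C4, C5 and O2 make up a ring of four atoms.

A barrier is always a barrier at some level, so the sceptic's opening demand is to know which level. The saddle point and the minima on both sides were optimised at B3LYP-D3(BJ)/def2-SVP in the gas phase, and every other level here is a single point on those geometries. Three things remain open. How high is the barrier at the geometry's own level? What does each of the other levels give? How large is each difference from the geometry's own level, and in which direction?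

The level is B3LYP-D3(BJ)/def2-SVP in the gas phase and the energies are given in electronic energy, unless something else is named; a barrier is counted from the separated molecules. For the geometry's own level, the calculation gives a barrier in electronic energy above the separated molecules at B3LYP-D3(BJ)/def2-SVP in the gas phase that comes to 16.1 kcal/mol.

One value is still only one value. The single points have to be heard. The opening single point gives a barrier in electronic energy above the separated molecules at B3LYP/6-31G(d)//B3LYP-D3(BJ)/def2-SVP in the gas phase that comes to 21.2 kcal/mol. The second brings a barrier in electronic energy above the separated molecules at B3LYP-D3(BJ)/6-31G(d)//B3LYP-D3(BJ)/def2-SVP in the gas phase that comes to 14.7 kcal/mol. The third yields a barrier in electronic energy above the separated molecules at M06-2X/6-311+G(d,p)//B3LYP-D3(BJ)/def2-SVP in the gas phase that comes to 20.7 kcal/mol. The fourth delivers a barrier in electronic energy above the separated molecules at ωB97X-D/def2-SVP//B3LYP-D3(BJ)/def2-SVP in the gas phase that comes to 19.6 kcal/mol.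

What about the far end of the step, where the ring stands complete? The same scrutiny applies there. The geometry's own level gives a reaction energy in electronic energy between the separate, relaxed molecules of the two sides at B3LYP-D3(BJ)/def2-SVP in the gas phase that comes to -37.1 kcal/mol. The single points, in the same order, begin with a reaction energy in electronic energy between the separate, relaxed molecules of the two sides at B3LYP/6-31G(d)//B3LYP-D3(BJ)/def2-SVP in the gas phase that comes to -31.9 kcal/mol. Next comes a reaction energy in electronic energy between the separate, relaxed molecules of the two sides at B3LYP-D3(BJ)/6-31G(d)//B3LYP-D3(BJ)/def2-SVP in the gas phase that comes to -38.1 kcal/mol. The third is a reaction energy in electronic energy between the separate, relaxed molecules of the two sides at M06-2X/6-311+G(d,p)//B3LYP-D3(BJ)/def2-SVP in the gas phase that comes to -36.2 kcal/mol, and the fourth is a reaction energy in electronic energy between the separate, relaxed molecules of the two sides at ωB97X-D/def2-SVP//B3LYP-D3(BJ)/def2-SVP in the gas phase that comes to -42.6 kcal/mol.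

Back to the barrier, and to the last open question: each difference has to be stated with its direction and its size. Start with the opening single point. In electronic energy in the gas phase, the change from B3LYP-D3(BJ)/def2-SVP to B3LYP/6-31G(d)//B3LYP-D3(BJ)/def2-SVP raises the barrier, counted from the separated molecules, by 5.0 kcal/mol. Which way does the second go, and by how much? In electronic energy in the gas phase, the change from B3LYP-D3(BJ)/def2-SVP to B3LYP-D3(BJ)/6-31G(d)//B3LYP-D3(BJ)/def2-SVP lowers the barrier, counted from the separated molecules, by 1.4 kcal/mol. And the third? In electronic energy in the gas phase, the change from B3LYP-D3(BJ)/def2-SVP to M06-2X/6-311+G(d,p)//B3LYP-D3(BJ)/def2-SVP raises the barrier, counted from the separated molecules, by 4.6 kcal/mol. That leaves the fourth. In electronic energy in the gas phase, the change from B3LYP-D3(BJ)/def2-SVP to ωB97X-D/def2-SVP//B3LYP-D3(BJ)/def2-SVP raises the barrier, counted from the separated molecules, by 3.4 kcal/mol.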